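Take the step `CO[C:8](=[O:7])[CH-:4][N+:6]#[C:2]C(F)(F)F>>CO[c:8]1[o:7][c:2](C(F)(F)F)[n:6][cH:4]1`: which bonds change, how far have they come at the transition state, how high is the barrier, and where does the step end?

C2 carries the trifluoromethyl group and stands in a triple bond to N6, which bears the formal positive charge. N6 is bonded to C4, a carbon with one hydrogen and the formal negative charge. C4 is bonded to C8, and C8 carries the methoxy group and the carbonyl oxygen O7. The atoms C2, N6, C4, C8 and O7 thus form a chain with C2 and O7 at its ends. The step drawn here, read from left to right, is a ring closure of a C-acyl nitrile ylide to an oxazole.

The new bond is C2-O7. The product `CO[c:8]1[cH:4][n:6][c:2](C(F)(F)F)[o:7]1` has a five-membered ring with one oxygen and one nitrogen. In a drawing of that ring with alternating bonds, C2-N6 drops to a double bond, C8-O7 drops to a single bond and C4-C8 gains double-bond character. Three matters stay open. How far has C2-O7 come at the transition state? Where do the other ring bonds stand there? Does charge shift on the two atoms that join?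

By bond order is meant the Wiberg bond order in the IAO basis, by charge the IAO charge, at B3LYP-D3(BJ)/def2-SVP. The optimised structure has a C2-O7 distance of 2.20 Å at the transition state and a C2-O7 bond order of 0.25. C2-O7 has covered 21% of the way to its product bond order. The product carries a C2-O7 distance of 1.37 Å at the product end of the path.

Now the remaining ring bonds. The two bonds to N6 show an N6-C4 bond order of 1.50 at the transition state and a C2-N6 bond order of 1.90. The two bonds at C8 show a C4-C8 bond order of 1.09 and a C8-O7 bond order of 1.59.

For the charges on the joining atoms, the path starts with C2 with a charge of -0.05 e at the reactant end of the path and O7 with a charge of -0.45 e. The transition state then carries C2 with a charge of 0.04 e at the transition state and O7 with a charge of -0.44 e.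

Where does this structure lie between reactant and product? The saddle point is early, and along the path the bonds change in one stage.

How high is the climb to it? Unless the sentence names something else, read every energy as enthalpy at ωB97M-V/def2-TZVP on geometries from B3LYP-D3(BJ)/def2-SVP in the gas phase and every barrier as measured from the reactant at its lowest located minimum. The calculation gives a barrier of 6.6 kcal/mol in enthalpy above the reactant at its lowest located minimum at ωB97M-V/def2-TZVP//B3LYP-D3(BJ)/def2-SVP in the gas phase.

Where does the step end? For the step from end to end, the computed result is a reaction energy that comes to -28.9 kcal/mol in enthalpy between the reactant and the product, each at its lowest located minimum at ωB97M-V/def2-TZVP//B3LYP-D3(BJ)/def2-SVP in the gas phase.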